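`CC(C)/[CH:2]=[S+:4]/[O-:3].CCS[CH:9]=[CH2:5]`

The ring in which the bonds change holds five atoms, C2, S4 and O3 of one molecule and C9 and C5 of the other, in `CC(C)/[CH:2]=[S+:4]/[O-:3].CCS[CH:9]=[CH2:5]>>CCS[C@@H:9]1[C@H:2](C(C)C)[S:4][O:3][CH2:5]1`. As drawn, two bonds form, C2-C9 and O3-C5. C2-S4 drops to a single bond, and C9-C5 drops to a single bond. As drawn, from left to right, this step is a 1,3-dipolar cycloaddition of a sulfine (a thiocarbonyl oxide) to an alkene. This sulfine has two forms, and this step starts from the one with the larger group on carbon across from the oxygen; its barrier and reaction energy count from that form alone. The transition state is endo, with ethylthio as the reference group.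

What has to be known before anyone quotes a barrier for this saddle point? Which kind of energy, counted from which zero, at which level and in which medium? How high does each choice put it, and where does the step end?

The convention comes first: what follows is electronic energy at ωB97M-V/def2-TZVP on geometries from B3LYP-D3(BJ)/def2-SVP in the gas phase, with each barrier counted from the separated molecules, wherever nothing else is named. On that footing, the calculation finds a 23.0 kcal/mol barrier above the separated molecules, in electronic energy at ωB97M-V/def2-TZVP//B3LYP-D3(BJ)/def2-SVP in the gas phase.

A sceptic then asks what the nuclei contribute, beginning with their zero-point motion. That correction leaves a 24.5 kcal/mol barrier above the separated molecules, in electronic energy with zero-point energy at ωB97M-V/def2-TZVP//B3LYP-D3(BJ)/def2-SVP in the gas phase. And in the next kind of energy? The saddle point stands at a 23.8 kcal/mol barrier above the separated molecules, in enthalpy at ωB97M-V/def2-TZVP//B3LYP-D3(BJ)/def2-SVP in the gas phase. Free energy brings choices of its own, and the harmonic treatment comes first, with a 37.5 kcal/mol barrier above the separated molecules, in free energy (harmonic, 1 atm) at ωB97M-V/def2-TZVP//B3LYP-D3(BJ)/def2-SVP in the gas phase. How much hangs on the low modes? Their treatment after Grimme yields a 38.5 kcal/mol barrier above the separated molecules, in free energy (low modes after Grimme, 1 atm) at ωB97M-V/def2-TZVP//B3LYP-D3(BJ)/def2-SVP in the gas phase.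

One choice remains. The standard state of a free energy for dissolved molecules is the agreed concentration at which each species is taken to stand. With the harmonic treatment, the new reference yields a 35.6 kcal/mol barrier above the separated molecules, in free energy (harmonic, 1 M) at ωB97M-V/def2-TZVP//B3LYP-D3(BJ)/def2-SVP in the gas phase. With the low modes after Grimme, it yields a 36.6 kcal/mol barrier above the separated molecules, in free energy (low modes after Grimme, 1 M) at ωB97M-V/def2-TZVP//B3LYP-D3(BJ)/def2-SVP in the gas phase.

Now hold the geometries fixed and ask what the electronic method alone does. Level after level on the same structures (the saddle point and the minima on both sides, from B3LYP-D3(BJ)/def2-SVP), the barrier in electronic energy above the separated molecules in the gas phase reads 10.6 kcal/mol at B3LYP-D3(BJ)/def2-SVP, 20.7 kcal/mol at B3LYP-D3(BJ)/def2-TZVP, 10.2 kcal/mol at PBE0-D3(BJ)/def2-SVP, 20.1 kcal/mol at ωB97X-D/6-311+G(d,p) and 23.0 kcal/mol at ωB97M-V/def2-TZVP. How far does each level stand from the one that supplied the geometries? With B3LYP-D3(BJ)/def2-SVP as the reference, B3LYP-D3(BJ)/def2-TZVP//B3LYP-D3(BJ)/def2-SVP gives a barrier, counted from the separated molecules, that is 10.1 kcal/mol higher, in electronic energy in the gas phase. With B3LYP-D3(BJ)/def2-SVP as the reference, PBE0-D3(BJ)/def2-SVP//B3LYP-D3(BJ)/def2-SVP moves the barrier, counted from the separated molecules, by no more than 0.4 kcal/mol, in electronic energy in the gas phase: the two values count as about the same. With B3LYP-D3(BJ)/def2-SVP as the reference, ωB97X-D/6-311+G(d,p)//B3LYP-D3(BJ)/def2-SVP gives a barrier, counted from the separated molecules, that is 9.5 kcal/mol higher, in electronic energy in the gas phase.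

What does a continuum medium do to the barrier? For the first medium, the barrier, counted from the separated molecules, rises by 2.8 kcal/mol on the way from the gas phase into a conductor-like polarizable continuum model of acetonitrile, at B3LYP-D3(BJ)/def2-SVP, in electronic energy, and the barrier, counted from the separated molecules, rises by 2.5 kcal/mol on the way from the gas phase into the SMD (solvation model based on density) continuum model of acetonitrile, at B3LYP-D3(BJ)/def2-SVP, in electronic energy. For the second, the barrier, counted from the separated molecules, rises by 1.5 kcal/mol on the way from the gas phase into a conductor-like polarizable continuum model of toluene, at B3LYP-D3(BJ)/def2-SVP, in electronic energy, and the barrier, counted from the separated molecules, rises by 1.7 kcal/mol on the way from the gas phase into the SMD (solvation model based on density) continuum model of toluene, at B3LYP-D3(BJ)/def2-SVP, in electronic energy.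

Where does the step lead? The step shows a -29.0 kcal/mol reaction energy between the minima at the two ends of the path, in electronic energy at B3LYP-D3(BJ)/def2-SVP in the gas phase. The path ends with a -23.0 kcal/mol reaction energy between the minima at the two ends of the path, in electronic energy at ωB97M-V/def2-TZVP//B3LYP-D3(BJ)/def2-SVP in the gas phase.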